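Student: When `[O-][N+]#Cc1cccc(Cl)c1` meets `C=C(C)F`, how does the ring of `C[C@]1(F)CON=C1c1cccc(Cl)c1` actually close, and what does it cost?

Tutor: Let us start with the bonds, using the labelled reaction `Clc1cccc([C:9]#[N+:7][O-:8])c1.C[C:6](F)=[CH2:1]>>C[C@@:6]1(F)[C:9](c2cccc(Cl)c2)=[N:7][O:8][CH2:1]1`. C9-C6 forms, and O8-C1 forms. These are the two links that join the partners. C9 is the carbon that carries the chlorophenyl ring and is triply bonded to N7. O8 is the negatively charged oxygen on the positively charged N7. In the alkene, C6 bears the methyl group and the fluorine, and C1 is the methylene end. Within the partners, C9-N7 drops to a double bond and C6-C1 drops to a single bond. Count round the product: C9, N7, O8, C1, C6, a ring of five atoms, and the reacting atoms form the same ring of five at the transition state.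

That leaves several things open. How close do the two ends stand when the bonds begin to change? Where on the path does the transition state lie? How high is it? Is there any stop on the way? And where does each new bond pass the midpoint of its change?

Two conventions before any number. For the energies, what follows is electronic energy at B3LYP-D3(BJ)/def2-SVP in the gas phase wherever nothing else is named, with each barrier counted from the complex of the two partners. For the bonds, by bond order is meant the Wiberg bond order in the IAO basis.

Now walk the path from the reactant end, watching the two gaps, from C9 to C6 and from O8 to C1. In the calculation, at 5% of the stretch of the path in which the bonds change the electronic energy at B3LYP-D3(BJ)/def2-SVP in the gas phase is 14.2 kcal/mol above the complex of the two partners, with C9-C6 at 2.52 Å (bond order 0.06), O8-C1 at 2.49 Å (0.06).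

The next thing to look for is the top of the hill. On its position, the transition state lies at 35% of the stretch of the path in which the bonds change. Put as a verdict, judged by how far the bond changes have come, the transition state is early. Its height comes out as a barrier of 21.3 kcal/mol in electronic energy above the complex of the two partners at B3LYP-D3(BJ)/def2-SVP in the gas phase. A second energy on the same geometry yields a barrier of 24.3 kcal/mol in electronic energy above the complex of the two partners at ωB97M-V/def2-TZVP//B3LYP-D3(BJ)/def2-SVP in the gas phase.

Is there an intermediate between the top and the product? The computed profile answers that the path runs in one stage.

Then the midpoints of the two new bonds. For the carbon-carbon link, C9-C6 reaches half of its change at 47% of the stretch of the path in which the bonds change. For the oxygen-carbon link, O8-C1 reaches half of its change at 52% of that stretch.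

Last, go to the product end and look at the same two distances, now sides of the closed ring with the fluorine and the methyl group both on C6. There, at 100% of the stretch of the path in which the bonds change the electronic energy at B3LYP-D3(BJ)/def2-SVP in the gas phase is 23.9 kcal/mol below the complex of the two partners, with C9-C6 at 1.60 Å (bond order 0.93), O8-C1 at 1.59 Å (0.87).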